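On seeing the structures, the forecaster thought of a carbon skeleton reorganising within one molecule. The reactant is `C[C@@H:9](O)[C@@H:3]1[O:5]C[CH2:6]1`, a four-membered ring that holds one oxygen, with a hydroxyethyl group attached at C3. The product is `C[C@@H:9](O)[CH2:6]C[O+:5]=[CH-:3]`, an open chain.

Which bonds change? C9-C3 breaks and C3-C6 breaks, while C9-C6 forms. In the product C3 keeps only O5 and one hydrogen as neighbours, and it is drawn with a negative formal charge beside a positive one on O5. The three reacting carbons C3, C6 and C9 form a ring of three atoms at the saddle point.

What did the forecaster make of the energetics? The forecaster reasoned that opening the small ring should help the forward direction. It reasoned that turning a tetravalent carbon into a divalent one would be costly, even with a lone pair of the neighbouring oxygen to lean on. The forecaster judged that the hydroxyl-bearing migrating carbon would gain nothing much from a bridging arrangement of three centres. The forecaster concluded that the product should stand above the reactant and that the barrier should be of the size that a thermal rearrangement to a carbene has to face.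

What look did it give the transition state? The forecaster argued that a product so high in energy should give a late saddle point. The forecaster pictured the ring bond to C3 as stretched beyond the new bond, with C9 expected to bridge the other two carbons.

What does the geometry of the saddle point show? The calculation gives 1.95 Å for C9-C6 and 1.90 Å for C9-C3 and 2.08 Å for C3-C6 at the transition state. For reference, the calculation puts C3-C6 at 1.53 Å in the reactant as the data set optimised it and C9-C3 at 1.52 Å. The new bond has its final value with C9-C6 at 1.53 Å in the product as the data set optimised it.

How far has each bond come? A word on definitions is needed here: bond orders are Wiberg bond orders in the IAO basis and charges are IAO charges, at B3LYP-D3(BJ)/def2-SVP on the data set's geometries. In the calculation, C9-C6 stands at 48% of its change in bond order at the transition state, and C9-C3 stands at 51% of its change in bond order. For the ring bond, C3-C6 stands at 56% of its change in bond order. Over the set, on average the three forming and breaking bonds stand at 51% of their change in bond order. The bond to oxygen shows a C3-O5 bond order of 1.08.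

Where does the charge sit? The calculation finds 0.10 e on C3 in the reactant as the data set optimised it and 0.10 e on C9. At the saddle point it finds -0.15 e on C3 at the transition state and 0.15 e on C9.

How high is the barrier? On convention: energies are given in electronic energy at ωB97X-D3/def2-TZVP in the gas phase, unless something else is named, and a barrier is counted from the reactant as the data set optimised it. The energies at ωB97X-D3/def2-TZVP are those of the data set of Grambow, Pattanaik and Green; the set checked that the motion of the imaginary mode fits the bonds that change and reports no path followed down from the saddle point; bond orders, charges and any energy named at B3LYP-D3(BJ)/def2-SVP are ours, on the data set's geometries. The calculation gives a barrier of 127.9 kcal/mol in electronic energy at ωB97X-D3/def2-TZVP in the gas phase (above the reactant as the data set optimised it). Between the two sides it gives a reaction energy of 54.7 kcal/mol in electronic energy at ωB97X-D3/def2-TZVP in the gas phase (between the two sides as the data set optimised them). For the way back it gives a 73.1 kcal/mol reverse barrier in electronic energy at ωB97X-D3/def2-TZVP in the gas phase (above the product as the data set optimised it).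

What became of each guess? On the barrier: the blind forecast of 68.0 kcal/mol for the barrier in electronic energy at ωB97X-D3/def2-TZVP in the gas phase (above the reactant as the data set optimised it) came out 59.9 kcal/mol too low. On the position of the saddle point: the blind forecast that the transition state would be late does not hold: this is a central transition state. On the forming bond: the blind forecast of 1.95 Å for C9-C6 at the transition state came out exactly right, which counts as a hit. On the ring bond: the forecast of 2.20 Å for C3-C6 came out 0.12 Å too long, which counts as a hit.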